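`C/[N:5]=[CH:9]/[O:4][CH:8]=O>>C[N:5]([CH:9]=[O:4])[CH:8]=O`

`C/[N:5]=[CH:9]/[O:4][C:8](=O)c1ccc(F)cc1>>C[N:5]([CH:9]=[O:4])[C:8](=O)c1ccc(F)cc1`

Read from left to right, both reactions drawn here are of one class: each is a Mumm rearrangement.

The single change between the two structures is the group on C8: a hydrogen atom in the hydrogen member, a 4-fluorophenyl ring in the 4-fluorophenyl member. That ring is bonded to C8 through one ring carbon, and its fluorine stands on the ring carbon para to that one. Each reactant is an open chain: a methyl group on N5, a double bond from N5 to C9, a hydrogen on C9, a single bond from C9 to O4, and a single bond from O4 to C8, a carbonyl carbon. In both reactions, N5-C8 forms and O4-C8 breaks. The varied group therefore stands directly on a reacting atom, the one that takes the new bond and gives up the old one. C9 stays bonded to both of its heteroatom neighbours: C9-O4 rises to a double bond and C9-N5 drops to a single bond. The carbonyl oxygen on C8 keeps its double bond. Each product is an imide, with N5 bonded to the methyl group, C9 and C8. In the hydrogen member, both carbonyl carbons carry a hydrogen; in the 4-fluorophenyl member, C8 carries the ring.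

The zero of both barriers is the reactant at its lowest located minimum; the kind of energy and the level stay the same throughout: electronic energy, at B3LYP-D3(BJ)/def2-SVP; which barrier is the lower is said only for gaps over 1.0 kcal/mol; both media are asked on one set of geometries, optimised in the gas phase.

The hydrogen member comes to a barrier of 22.8 kcal/mol in the gas phase, the 4-fluorophenyl member to one of 22.9 kcal/mol: 0.1 kcal/mol apart, and so too close to call.

In a conductor-like polarizable continuum model of acetonitrile, the hydrogen member has a barrier of 21.0 kcal/mol and the 4-fluorophenyl member one of 22.3 kcal/mol, a gap of 1.3 kcal/mol with the hydrogen member as the lower.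

With the change of medium the hydrogen member's barrier moves by -1.8 kcal/mol and the 4-fluorophenyl member's by -0.6 kcal/mol; the gap, the 4-fluorophenyl member's barrier less the hydrogen member's, goes from +0.1 kcal/mol to +1.3 kcal/mol: a move of 1.2 kcal/mol.

With 136 pairs of 109 reactions of this class counted, a single barrier moves by a median of 0.7 kcal/mol, the gap of a pair by a median of 0.5 kcal/mol, signs left aside; eight of ten gaps keep within 1.0 kcal/mol; where the gap is called in the gas phase, in 70 pairs, the order holds in the conductor-like model of acetonitrile in 51, turns in none and is too close to call in 19; this pair is among those counted.

When a further pair of the class is taken up, the gap in the gas phase carries over to the conductor-like model of acetonitrile as it is, within 1.0 kcal/mol in eight cases of ten; a single barrier moves further, though by less than twice as much: 0.7 kcal/mol in the median against 0.5 kcal/mol; none of these numbers says how accurate the continuum model is.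

With 1.2 kcal/mol, the move of this pair's gap lies beyond the 1.0 kcal/mol that eight of ten keep; too close to call in the gas phase, the pair's order is called in the conductor-like model of acetonitrile: the hydrogen member has the lower barrier.

How often such an estimate holds was counted on some computed cases of the class; for further cases it may hold less often.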